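`CC(C)[C@@H]1[C@H](C)[C@@H:6]2[CH:9]=[CH:4][C@H:7]1[N:2]=[N:1]2`

Structure first. The reacting carbons are the two bridgeheads, C6 and C7. C6 is bonded to N1 and C7 to N2, so the two nitrogens form the bridge across the ring. Each bridgehead carries one hydrogen. On one side, C6 and C7 are joined to C9 and C4, the two ends of the ring's carbon-carbon double bond, and neither of these has a substituent. On the other side, the ring carbon next to C6 carries a methyl group and the one next to C7 carries an isopropyl group.

The step as drawn: `CC(C)[C@@H]1[C@H](C)[C@@H:6]2[CH:9]=[CH:4][C@H:7]1[N:2]=[N:1]2>>CC(C)[C@@H]1[C@H](C)[CH:6]=[CH:9][CH:4]=[CH:7]1.[N:1]#[N:2]`. The step drawn here, read from left to right, is a retro-Diels-Alder loss of dinitrogen from the bicyclic adduct of an azine and an alkene.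

Two bonds break, C6-N1 and N2-C7. C6-C9 and C7-C4 rise to double bonds, C4-C9 drops to a single bond, N1-N2 rises to a triple bond, and N1 and N2 leave as dinitrogen.

The forecaster reasoned that the step should run steeply downhill. It thought the stable dinitrogen, the opened bicycle and the conjugated diene would all drive the step. The forecaster assumed the methyl and isopropyl groups would be spectators. The forecaster expected a barrier that mild warming would cross because the leaving fragment would be so stable.

Time for numbers. Unless the sentence names something else, read every energy as electronic energy at ωB97M-V/def2-TZVP on geometries from B3LYP-D3(BJ)/def2-SVP in the gas phase and every barrier as measured from the reactant at its lowest located minimum. The saddle point of this step gives a barrier that comes to 11.6 kcal/mol above the reactant at its lowest located minimum, in electronic energy at ωB97M-V/def2-TZVP//B3LYP-D3(BJ)/def2-SVP in the gas phase. The blind forecast of 26.0 kcal/mol for the barrier in electronic energy above the reactant at its lowest located minimum at ωB97M-V/def2-TZVP//B3LYP-D3(BJ)/def2-SVP in the gas phase turned out 14.4 kcal/mol too high.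

That is the bare electronic number, so now the other kinds of energy, one at a time. Next on the ladder comes a barrier that comes to 9.6 kcal/mol above the reactant at its lowest located minimum, in electronic energy with zero-point energy at ωB97M-V/def2-TZVP//B3LYP-D3(BJ)/def2-SVP in the gas phase. The enthalpy of activation is the difference in enthalpy between the saddle point and the reactant, with vibrational and thermal energy counted and entropy left out. For this step the calculation has a barrier that comes to 9.9 kcal/mol above the reactant at its lowest located minimum, in enthalpy at ωB97M-V/def2-TZVP//B3LYP-D3(BJ)/def2-SVP in the gas phase. Free energy then brings a barrier that comes to 9.2 kcal/mol above the reactant at its lowest located minimum, in free energy (harmonic, 1 atm) at ωB97M-V/def2-TZVP//B3LYP-D3(BJ)/def2-SVP in the gas phase. The Grimme treatment of the low modes gives a barrier that comes to 9.3 kcal/mol above the reactant at its lowest located minimum, in free energy (low modes after Grimme, 1 atm) at ωB97M-V/def2-TZVP//B3LYP-D3(BJ)/def2-SVP in the gas phase. The standard state comes last, with a barrier that comes to 9.2 kcal/mol above the reactant at its lowest located minimum, in free energy (harmonic, 1 M) at ωB97M-V/def2-TZVP//B3LYP-D3(BJ)/def2-SVP in the gas phase beside a barrier that comes to 9.3 kcal/mol above the reactant at its lowest located minimum, in free energy (low modes after Grimme, 1 M) at ωB97M-V/def2-TZVP//B3LYP-D3(BJ)/def2-SVP in the gas phase.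

Now the level of theory, with the structures kept fixed. One set of structures, the saddle point and the minima on both sides as optimised at B3LYP-D3(BJ)/def2-SVP, gives a barrier in electronic energy above the reactant at its lowest located minimum in the gas phase of 7.7 kcal/mol at B3LYP-D3(BJ)/def2-SVP, 7.2 kcal/mol at B3LYP-D3(BJ)/6-31G(d), 10.9 kcal/mol at M06-2X/6-31G(d), 11.8 kcal/mol at ωB97X-D/def2-TZVP and 11.6 kcal/mol at ωB97M-V/def2-TZVP. Taking the geometry's own level as the reference, from B3LYP-D3(BJ)/def2-SVP to B3LYP-D3(BJ)/6-31G(d)//B3LYP-D3(BJ)/def2-SVP the barrier, counted from the reactant at its lowest located minimum, moves by 0.5 kcal/mol: the two values count as about the same; both barriers are in electronic energy in the gas phase. Next, from B3LYP-D3(BJ)/def2-SVP to M06-2X/6-31G(d)//B3LYP-D3(BJ)/def2-SVP the barrier, counted from the reactant at its lowest located minimum, rises by 3.2 kcal/mol; both barriers are in electronic energy in the gas phase. And for the remaining comparison, from B3LYP-D3(BJ)/def2-SVP to ωB97X-D/def2-TZVP//B3LYP-D3(BJ)/def2-SVP the barrier, counted from the reactant at its lowest located minimum, rises by 4.1 kcal/mol; both barriers are in electronic energy in the gas phase.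

Now where the step leads. The geometry's own level has a reaction energy that comes to -38.9 kcal/mol between the minima at the two ends of the path, in electronic energy at B3LYP-D3(BJ)/def2-SVP in the gas phase. The path ends with a reaction energy that comes to -41.4 kcal/mol between the minima at the two ends of the path, in electronic energy at ωB97M-V/def2-TZVP//B3LYP-D3(BJ)/def2-SVP in the gas phase. The separated products give a reaction energy that comes to -38.7 kcal/mol between the separate, relaxed molecules of the two sides, in electronic energy at ωB97M-V/def2-TZVP//B3LYP-D3(BJ)/def2-SVP in the gas phase. The blind forecast of -47.0 kcal/mol for the reaction energy in electronic energy between the separate, relaxed molecules of the two sides at ωB97M-V/def2-TZVP//B3LYP-D3(BJ)/def2-SVP in the gas phase turned out 8.3 kcal/mol too low.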